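For the step `CC(C)OC[C@@:7]1([F:4])[N:8]=[N:6]1>>CC(C)OC[C:7][F:4].[N:8]#[N:6]`, which bonds change, where does the transition state lie, and how high is the barrier? C7-N8 and C7-N6 have to break, and the drawing shows no new bond. The reactant holds a three-membered ring. C7 sits in that ring with N8 and N6, which share a double bond on the reactant side and a triple bond in the departing dinitrogen. Besides the two ring bonds, C7 carries F4 and a methylene group, whose oxygen bears an isopropyl group. Once both ring bonds are gone, C7 keeps these two substituents alone.

As drawn, from left to right, this step is a loss of dinitrogen from a diazirine to a carbene.

How do the two ring bonds stretch, how far has each changed at the saddle point, and what becomes of the charge on C7? The optimised ring has C7-N8 at 1.43 Å at the reactant end of the path and C7-N6 at 1.43 Å. Do they stay equal on the way to the saddle point? C7-N6 at the transition state, 1.72 Å, is shorter than C7-N8, 2.01 Å. Charges are IAO charges and bond orders are Wiberg bond orders in the IAO basis. In those terms the saddle point has C7-N8 with a bond order of 0.55 at the transition state and C7-N6 with a bond order of 0.66. How much of the change does that represent for each bond? C7-N8 has made 44% of its change in bond order, and C7-N6 has made 32% of its change in bond order. Where does this put the saddle point between reactant and product? The two breaking bonds have made 38% of their change in bond order on average, and this is an early transition state.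

Two bonds remain in the step, N8-N6 and C7-F4. At the saddle point the calculation has N8-N6 with a bond order of 2.36 at the transition state and C7-F4 with a bond order of 1.04. And the charge on C7? The comparison sets a charge of 0.42 e on C7 at the reactant end of the path beside a charge of 0.20 e on C7 at the transition state.

Is there any intermediate along the way? The path has a single stage, and the saddle point has a single imaginary frequency of 531i cm-1.

How high is the climb? Unless something else is named, an energy here is an electronic energy with zero-point energy at B3LYP-D3(BJ)/def2-SVP in the gas phase, and a barrier is counted from the minimum at the reactant end of the path. The climb comes out as a 34.1 kcal/mol barrier at B3LYP-D3(BJ)/def2-SVP in the gas phase, in electronic energy with zero-point energy, above the minimum at the reactant end of the path. Where does the step end? The two products stand at a reaction energy of 7.5 kcal/mol at B3LYP-D3(BJ)/def2-SVP in the gas phase, in electronic energy with zero-point energy, between the minima at the two ends of the path. With the geometries unchanged, a better level, ωB97M-V/def2-TZVP, gives this step a reaction energy of +1.7 kcal/mol with zero-point energy.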